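Formyl member: `COC(=O)[N-:6][N+:5](C)=[CH2:3].C[C:4](C=O)=[CH2:7]>>COC(=O)[N:6]1[N:5](C)[CH2:3][CH2:7][C@@:4]1(C)C=O`. Acetyl member: `COC(=O)[N-:6][N+:5](C)=[CH2:3].CC(=O)[C:4](C)=[CH2:7]>>COC(=O)[N:6]1[N:5](C)[CH2:3][CH2:7][C@:4]1(C)C(C)=O`. The two reactions shown share their class: either one, taken from left to right as drawn, is a 1,3-dipolar cycloaddition of an azomethine imine to an alkene.

One change separates the two: the formyl group on C4 in the formyl member is an acetyl group in the acetyl member, with a methyl group in place of the hydrogen on the carbonyl carbon. Left-hand side, both members: the azomethine imine has a methylene end, C3, doubly bonded to N5, which carries a methyl group and the positive charge; N6 carries the negative charge and a methoxycarbonyl group. Its partner is an alkene with a methylene end, C7, doubly bonded to C4, and C4 carries a methyl group and the varied group. Right-hand side, both members: one molecule built on a five-membered ring, with no formal charges. The ring atoms, in sequence, are N6, N5, C3, C7 and C4. Two bonds form: C3-C7 and N6-C4. C3-N5 drops to a single bond, and so does C7-C4. No connection between atoms is lost. The varied group sits directly on C4, an atom whose bonds change: on the left C4 is an alkene carbon, on the right a ring carbon bonded to N6.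

Neither the level nor the medium changes: each number is a reaction energy at B3LYP-D3(BJ)/def2-SVP in the gas phase; lower means further towards the negative; at 1.0 kcal/mol or less apart, two reaction energies are too close to call; right-hand side less left-hand side, taken between the separate, relaxed molecules of the two sides: that is either member's reaction energy; the four numbers rest on the structures optimised at B3LYP-D3(BJ)/def2-SVP, on which the harmonic frequencies are computed at the same level; zero-point correction means adding, for each molecule, the energy that its harmonic vibrations keep at absolute zero. Taken in electronic energy, the reaction energy is -46.2 kcal/mol in the formyl member's case and -49.3 kcal/mol in the acetyl member's; the acetyl member's reaction energy is the lower of the two, by 3.1 kcal/mol. For the reaction energy in the zero-point-corrected energy the calculation returns -41.9 kcal/mol for the formyl member and -44.8 kcal/mol for the acetyl member, so that the acetyl member lies 2.9 kcal/mol lower. The difference, the acetyl member's reaction energy less the formyl member's, is what a formal exchange would cost or give: the acetyl member's reaction forwards together with the formyl member's backwards. The shifts from electronic energy to the zero-point-corrected energy are +4.3 kcal/mol (the formyl member) and +4.5 kcal/mol (the acetyl member); that takes the difference from -3.1 kcal/mol to -2.9 kcal/mol: a change of 0.2 kcal/mol. From 303 reactions of this class 288 pairs were formed and counted: this change of the kind of energy shifts a reaction energy by 4.9 kcal/mol and the difference within a pair by 0.2 kcal/mol, median sizes; in eight pairs out of ten the difference changes by at most 0.5 kcal/mol; for the 200 pairs that can be ranked in electronic energy, the ranking in the zero-point-corrected energy is the same in 184, reversed in none and too close to call in 16; this pair is one of the pairs counted for the class. If a further pair from the class is to be judged, the difference in electronic energy serves as the estimate in the zero-point-corrected energy, to within 0.5 kcal/mol eight times out of ten; the ranking is kept in 184 of 200 ranked pairs; a difference changes by 0.2 kcal/mol in the median, a reaction energy on its own shifts by 4.9 kcal/mol: at least twice as much; the accuracy of the harmonic treatment is not what these counts test. For this pair the rule is off by 0.2 kcal/mol, a miss within the 0.5 kcal/mol that covers eight pairs in ten; the acetyl member stays the lower member, in electronic energy and in the zero-point-corrected energy.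

How often such an estimate holds was counted on some computed cases of the class; for further cases it may hold less often.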